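`CCOC(=O)[C:4]1=[CH:8][C:5](=O)[C@H:1]1F>>CCOC(=O)/[C:4]([CH:8]=[C:5]=O)=[CH:1]/F`

`O=[C:5]1[CH:8]=[C:4](c2ccncc2)[C@@H:1]1F>>O=[C:5]=[CH:8]/[C:4](c1ccncc1)=[CH:1]\F`

The two reactions drawn here belong to one class: read from left to right, each is an electrocyclic ring opening of a cyclobutenone to a vinylketene.

Same in both: the reactant is a four-membered ring ketone with one ring double bond and one fluorine. C5 is the carbonyl carbon, C8 carries a hydrogen, C4 is double-bonded to C8, and C1 carries the fluorine and a hydrogen and closes the ring to C5. One bond breaks, C5-C1, and no new bond forms between atoms that were apart. In the same step, C4-C1 rises to a double bond, C5-C8 rises to a double bond, and C8-C4 drops to a single bond. The one change is the group on C4. The ethoxycarbonyl member has an ester group there, joined through its carbonyl carbon; the 4-pyridyl member has a pyridine ring, joined through the ring carbon opposite the nitrogen. C4 is neither end of the broken bond. It is bonded to C1, one end of that bond, and it stands in two bonds that change order. The products are open chains: C5 is the central ketene carbon, double-bonded to oxygen and to C8; C8 is joined to C4, which keeps its group and is double-bonded to C1; C1 ends the chain with its fluorine and hydrogen.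

Which barrier is the lower is said only for gaps over 1.0 kcal/mol; both kinds of energy rest on the geometries computed at B3LYP-D3(BJ)/def2-SVP, and the harmonic frequencies are computed there too; both members' barriers are counted from the reactant at its lowest located minimum; every barrier below is computed at B3LYP-D3(BJ)/def2-SVP in the gas phase; a zero-point-corrected energy holds the electronic energy and the zero-point energy of the harmonic vibrations.

For the ethoxycarbonyl member the barrier in electronic energy is 32.1 kcal/mol, for the 4-pyridyl member it is 33.8 kcal/mol: the ethoxycarbonyl member has the lower one, by 1.7 kcal/mol.

In the zero-point-corrected energy the calculation gives 30.2 kcal/mol for the ethoxycarbonyl member and 31.9 kcal/mol for the 4-pyridyl member; the gap is 1.7 kcal/mol, and the lower barrier is the ethoxycarbonyl member's.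

The barriers move by -1.9 kcal/mol for the ethoxycarbonyl member and by -1.9 kcal/mol for the 4-pyridyl member between electronic energy and the zero-point-corrected energy: taken as the 4-pyridyl member's barrier less the ethoxycarbonyl member's, the gap is +1.7 kcal/mol before the change and after, no move to the tenth.

Among 350 counted pairs that 307 reactions of the class form, a single barrier moves by a median of 1.7 kcal/mol, the gap of a pair by a median of 0.1 kcal/mol, signs left aside; eight of ten gaps keep within 0.2 kcal/mol; the order that is called in electronic energy, in 237 pairs, stands in the zero-point-corrected energy in 230, is turned round in none and is too close to call in 7; this pair is among those counted.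

Where a further pair of the class comes in, what the gap is in electronic energy serves as the estimate in the zero-point-corrected energy, and 0.2 kcal/mol is what eight of ten keep within; the barriers themselves move at least twice as far: 1.7 kcal/mol in the median against 0.1 kcal/mol; the 0.2 kcal/mol comes from the spread of the gaps' moves and holds nothing of the error of the harmonic treatment.

For this pair the gap's move is 0.0 kcal/mol: within the 0.2 kcal/mol of eight in ten; the order of the two holds, with the ethoxycarbonyl member the lower in electronic energy as in the zero-point-corrected energy.

How often such an estimate holds was counted on some computed cases of the class; for further cases it may hold less often.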